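`CCC[CH:8]=[O+:2][BH3-:5]`

H5-C8 forms and B5-H5 breaks in this reaction: `CCC[CH:8]=[O+:2][BH3-:5]>>CCC[CH2:8][O:2][BH2:5]`. As drawn, from left to right, this step is a hydride shift from boron to carbon in the Lewis adduct of a borane and a carbonyl compound. On the left stands the adduct of borane and butanal: O2 of the aldehyde carries B5, and the drawing puts a positive formal charge on O2 and a negative one on B5. C8 is the aldehyde carbon; it bears a propyl chain and one hydrogen and is double-bonded to O2. B5 bears H5 and two further hydrogens. On the right stands butoxyborane, a neutral molecule with no formal charge on any atom. H5 passes from B5 to C8, and C8-O2 drops to a single bond. C8 now bears two hydrogens, the former H5 among them, beside the propyl chain. B5 now has three neighbours: O2 and two hydrogens.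

The two levels differ in how the energy is computed, not in the structures: the geometries are those of B3LYP-D3(BJ)/def2-SVP; reaction energies are differences between the reactant and the product, each at its lowest located minimum; electronic energies in the gas phase are used throughout. For this step the calculation gives a reaction energy of -36.7 kcal/mol at B3LYP-D3(BJ)/def2-SVP and of -36.0 kcal/mol at B3LYP-D3(BJ)/def2-TZVP: the reaction energy shifts by +0.7 kcal/mol. Among the 253 steps counted for this class, the median shift is +1.1 kcal/mol, with eight of ten between +0.3 kcal/mol and +1.5 kcal/mol; among those counted, this step lies inside that span. Given a further step of the class, the class's rule gives that step's reaction energy at B3LYP-D3(BJ)/def2-TZVP as the one at B3LYP-D3(BJ)/def2-SVP plus 1.1 kcal/mol, allowing 0.8 kcal/mol, that span's farthest reach from its median; such a margin covers the move from one level to the other and says nothing of the error left at the second. Worked on this step, -36.7 kcal/mol plus 1.1 kcal/mol makes -35.6 kcal/mol, against -36.0 kcal/mol at B3LYP-D3(BJ)/def2-TZVP, a gap of 0.4 kcal/mol, inside the margin.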